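The reactant `C[C@@H:1]([OH:8])[CH2:2][C:6]#[N:3]` carries a hydroxyl group and a methyl group on C1, and a methylene carbon, C2, links C1 to the cyano carbon C6. The hydroxyl hydrogen H8 sits on O8, and the nitrile nitrogen N3 ends the chain. Counting round from H8 through O8, C1, C2 and C6 to N3 gives six atoms, and these are the ring of the transition state. The products are `C[CH:1]=[O:8]` and `[CH2:2]=[C:6]=[NH:3]`. To reach them, N3-H8 forms, O8-H8 breaks and C1-C2 breaks. C1-O8 rises to a double bond, C2-C6 rises to a double bond, and the triple bond C6-N3 drops to a double bond. The whole change is written `C[C@@H:1]([OH:8])[CH2:2][C:6]#[N:3]>>C[CH:1]=[O:8].[NH:3]=[C:6]=[CH2:2]`.

What would one expect from these structures alone? The forecaster reasoned that the nitrile nitrogen would be a poor acceptor for H8 and that the cumulated product would be high in energy. It therefore expected a product-like transition state, and it expected a barrier above that of related fragmentations with good acceptors. The forecaster argued that the cyano group on C2 should stabilize negative charge there as C1-C2 stretches, while the oxygen should stabilize positive charge at C1. On that polarization it expected C1-C2 to change before O8-H8. The forecaster pictured a path in two stages around one transition state: cleavage of the carbon-carbon bond should come first, and capture of the hydrogen by nitrogen should come afterwards.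

Two conventions are needed to follow the path. For what follows, energies are given in electronic energy at B3LYP-D3(BJ)/def2-SVP in the gas phase, unless something else is named, and a barrier is counted from the minimum at the reactant end of the path. In addition, by bond order is meant the Wiberg bond order in the IAO basis, by charge the IAO charge.

The place to look on the way up is the carbon-carbon bond beside the two bonds to H8: at 51% of the stretch of the path in which the bonds change the electronic energy at B3LYP-D3(BJ)/def2-SVP in the gas phase is 36.1 kcal/mol above the minimum at the reactant end of the path, with N3-H8 at 1.56 Å (bond order 0.17), O8-H8 at 1.01 Å (0.68), C1-C2 at 2.15 Å (0.61). The next matter is where the top of the path lies, and the calculation gives that the transition state comes at 66% of the stretch of the path in which the bonds change. On the position of that point, the blind forecast that the transition state would be late holds: judged by how far the bond changes have come, the transition state is late.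

Beyond the top, the same three bonds are again the ones to inspect, with attention to which atom now holds H8: at 76% of the stretch of the path in which the bonds change the electronic energy at B3LYP-D3(BJ)/def2-SVP in the gas phase is 41.2 kcal/mol above the minimum at the reactant end of the path, with N3-H8 at 1.10 Å (bond order 0.67), O8-H8 at 1.51 Å (0.19), C1-C2 at 2.36 Å (0.21).

Do the bonds change in sequence? The calculation gives that C1-C2 is half changed at 60% of the stretch of the path in which the bonds change, while O8-H8 is half changed at 64% of that stretch. On the sequence, the blind forecast that C1-C2 would change before O8-H8 along the path stays open: the calculation does not settle it. For the two bonds to H8 at the top of the path, O8-H8 and N3-H8 are about equally far along at the transition state. As for the form of the path as a whole, the blind forecast that the path would run in two stages does not hold: the path has a single stage.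

There remains the height of the climb. The calculation gives a 43.3 kcal/mol barrier in electronic energy above the minimum at the reactant end of the path at B3LYP-D3(BJ)/def2-SVP in the gas phase. With the second functional on the same geometries it gives a 51.1 kcal/mol barrier in electronic energy above the minimum at the reactant end of the path at ωB97M-V/def2-TZVP//B3LYP-D3(BJ)/def2-SVP in the gas phase. On the height, the blind forecast of 52.0 kcal/mol for the barrier in electronic energy above the minimum at the reactant end of the path at B3LYP-D3(BJ)/def2-SVP in the gas phase came out 8.7 kcal/mol too high.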